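`CC[N+:4](=[CH2:5])[O-:9].C[C:1]#[C:2]Br>>CC[N:4]1[CH2:5][C:2](Br)=[C:1](C)[O:9]1`

`COC(=O)C[N+:4](=[CH2:5])[O-:9].C[C:1]#[C:2]Br>>COC(=O)C[N:4]1[CH2:5][C:2](Br)=[C:1](C)[O:9]1`

As drawn, from left to right, either reaction is a 1,3-dipolar cycloaddition of a nitrone to an alkyne.

The alkyne is the same in the ethyl member and the (methoxycarbonyl)methyl member: `C[C:1]#[C:2]Br`, a propyne with bromine on C2 and a methyl group on C1. The working part of the nitrone is also the same. N4 carries a formal plus charge, with a double bond to the methylene carbon C5 and a single bond to O9, which carries the formal minus charge. Two bonds form, C5-C2 and O9-C1, joining C5 to the bromine-bearing alkyne carbon and O9 to the methyl-bearing one. No bond breaks outright. C5-N4 drops to a single bond, and C2-C1 goes from triple to double.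

One thing differs, the group on N4: an ethyl group in the ethyl member, and a methylene carrying a methyl ester in the (methoxycarbonyl)methyl member. That group sits directly on N4, which takes no new bond itself and stands next to C5 and O9, the nitrone atoms that do. Each product has a ring of five atoms, N4, C5, C2, C1 and O9, with bromine on C2, methyl on C1 and a neutral N4 bearing the varied group: `CCN1CC(Br)=C(C)O1` for the ethyl member and `COC(=O)CN1CC(Br)=C(C)O1` for the (methoxycarbonyl)methyl member.

The numbers compared are electronic energies at B3LYP-D3(BJ)/def2-SVP; the energies in both media rest on the geometries optimised in the gas phase; gaps of 1.0 kcal/mol or less are left uncalled; the zero of both barriers is the separated molecules.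

In the gas phase the barrier is 7.2 kcal/mol for the ethyl member and 3.8 kcal/mol for the (methoxycarbonyl)methyl member; between the two lies a gap of 3.4 kcal/mol, the (methoxycarbonyl)methyl member being the lower.

The ethyl member's barrier stands at 9.0 kcal/mol and the (methoxycarbonyl)methyl member's at 6.0 kcal/mol in a conductor-like polarizable continuum model of toluene: the two lie 3.0 kcal/mol apart, and the (methoxycarbonyl)methyl member has the lower barrier.

The barriers move by +1.8 kcal/mol for the ethyl member and by +2.2 kcal/mol for the (methoxycarbonyl)methyl member between the gas phase and the conductor-like model of toluene; the (methoxycarbonyl)methyl member's barrier less the ethyl member's makes a gap of -3.4 kcal/mol before the change and of -3.0 kcal/mol after, a move of 0.4 kcal/mol.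

For the 334 pairs counted in this class, which 339 reactions make up, a barrier's move has a median size of 2.2 kcal/mol, a gap's move one of 0.2 kcal/mol, and eight of ten gaps move by no more than 0.5 kcal/mol; of the 224 pairs whose gap is called in the gas phase, the order in the conductor-like model of toluene is the same in 210, the reverse in none and too close to call in 14; this pair is one of those counted.

Where a further pair of the class comes in, the gap in the conductor-like model of toluene is estimated as the gap in the gas phase, plus or minus 0.5 kcal/mol in eight cases of ten; a single barrier is another matter: its median move, 2.2 kcal/mol, is at least twice the gap's, 0.2 kcal/mol; these numbers are on the change of medium alone, not on how true the continuum model is.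

This pair's own move of the gap, 0.4 kcal/mol, lies within the 0.5 kcal/mol that covers eight cases of ten; the pair's order holds: the (methoxycarbonyl)methyl member has the lower barrier in the gas phase and in the conductor-like model of toluene.

How often such an estimate holds was counted on some computed cases of the class; for further cases it may hold less often.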